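Which bonds change in the step `COC(=O)[C:2]#[N+:3][O-:9].CCN(C)[C:6]#[N:1]>>CCN(C)[c:6]1[o:9][n:3][c:2](C(=O)OC)[n:1]1`, what does its transition state look like, and how high is its barrier?

Two bonds have to form, C2-N1 and O9-C6, and none has to break as drawn. The bonds N3-O9, C2-N3 and N1-C6 stay in place and end up in the product's five-membered ring of C6, O9, N3, C2 and N1. The step drawn here, read from left to right, is a 1,3-dipolar cycloaddition of a nitrile oxide to a cyano group. Partner A is `COC(=O)[C:2]#[N+:3][O-:9]`, which bears C2, N3 and O9, and partner B is `CCN(C)[C:6]#[N:1]`, which bears N1 and C6. In partner A, N3 bears the formal positive charge, O9 bears the formal negative charge, and the ester group sits on C2. In partner B, the nitrogen that carries the ethyl and methyl groups sits on C6. Each partner brings two ends to the new ring: C2 and O9 on one side, N1 and C6 on the other.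

Four questions are open. How far has each new bond come at the saddle point? What has happened to the bonds already present? Where does the saddle point lie between reactant and product? Which partner gives electrons?

Start with the geometry. At the transition state the reacting atoms form a ring of five atoms. The optimised structure, a saddle point with a single imaginary frequency of 372i cm-1, has lengths of 1.98 Å for C2-N1 and 2.58 Å for O9-C6 at the transition state. The finished ring has C2-N1 measuring 1.37 Å at the product end of the path and O9-C6 measuring 1.35 Å.

Bond orders give the progress of each bond. By bond order is meant the Wiberg bond order in the IAO basis, by charge the IAO charge, at B3LYP-D3(BJ)/def2-SVP. In these terms, the bond order of O9-C6 at the transition state, 0.12, is smaller than that of C2-N1, 0.33. Counted over the whole path, C2-N1 has made 27% of its change in bond order at the transition state, and O9-C6 has made 11% of its change in bond order. As for the sequence, along the path O9-C6 lags behind C2-N1. The saddle point also carries an N3-O9 bond order of 1.41 at the transition state, a C2-N3 bond order of 2.04 and an N1-C6 bond order of 2.49.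

For the place between reactant and product, on average the two forming bonds stand at 19% of their change in bond order, and the saddle point is early. Along the path the bonds change in one stage.

Now the electrons. Two pairings of occupied and empty orbitals are open between the partners. The gap from the HOMO of partner B to the LUMO of partner A at B3LYP-D3(BJ)/def2-SVP, 4.7 eV, is smaller than the gap from the HOMO of partner A to the LUMO of partner B at B3LYP-D3(BJ)/def2-SVP, 8.6 eV. Between the partners, partner B has given up 0.11 e of charge at the transition state, and partner A has taken up 0.11 e of charge at the transition state.

That leaves the energy: how high is the climb to this saddle point, and where does the step end? The level is B3LYP-D3(BJ)/def2-TZVP//B3LYP-D3(BJ)/def2-SVP in the gas phase, the energies are given in electronic energy with zero-point energy and a barrier is counted from the separated molecules, unless something else is named. The calculation gives a barrier that comes to 11.5 kcal/mol above the separated molecules, in electronic energy with zero-point energy at B3LYP-D3(BJ)/def2-TZVP//B3LYP-D3(BJ)/def2-SVP in the gas phase. The step ends with a reaction energy of -53.6 kcal/mol between the separate, relaxed molecules of the two sides, in electronic energy with zero-point energy at B3LYP-D3(BJ)/def2-TZVP//B3LYP-D3(BJ)/def2-SVP in the gas phase. For steps of this kind the more reliable ωB97M-V/def2-TZVP puts the reaction energy about 10 kcal/mol lower than B3LYP-D3(BJ)/def2-TZVP does, which would make it about -64 kcal/mol with zero-point energy for this step.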